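What does "the barrier" mean for the step drawn below, and which numbers can stand for it?

The step is `C[B:9](c1ccccc1)[CH2:8][C:6]#[N:2]>>C[B:9](c1ccccc1)[N:2]=[C:6]=[CH2:8]`. Boron B9 carries a methyl group and a phenyl group, and its third bond goes to the methylene carbon C8. C8 is joined to the cyano carbon C6, and N2 is the nitrogen of that cyano group. As drawn, B9-N2 forms and B9-C8 breaks. C8-C6 rises to a double bond, and C6-N2 drops to a double bond. The step drawn here, read from left to right, is a 1,3 shift of boron from carbon to nitrogen in alpha-boryl nitriles.

How high does the saddle point lie? How far does that height move from one kind of energy to the next? From where is it counted?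

To begin, unless something else is named, barriers are counted from the reactant at its lowest located minimum and given in electronic energy, in the gas phase, at ωB97M-V/def2-TZVP//B3LYP-D3(BJ)/def2-SVP. Bare electronic energy opens the series: the step has a 27.1 kcal/mol barrier in electronic energy above the reactant at its lowest located minimum at ωB97M-V/def2-TZVP//B3LYP-D3(BJ)/def2-SVP in the gas phase.

The next term is the zero-point energy, and the step then has a 26.2 kcal/mol barrier in electronic energy with zero-point energy above the reactant at its lowest located minimum at ωB97M-V/def2-TZVP//B3LYP-D3(BJ)/def2-SVP in the gas phase. At B3LYP-D3(BJ)/def2-SVP in the gas phase, electronic energy with zero-point energy in place of electronic energy moves the barrier, counted from the reactant at its lowest located minimum, by 0.9 kcal/mol: the two values count as about the same.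

The enthalpy of activation is the difference in enthalpy between the transition state and the reactant. Here the climb comes out as a 25.6 kcal/mol barrier in enthalpy above the reactant at its lowest located minimum at ωB97M-V/def2-TZVP//B3LYP-D3(BJ)/def2-SVP in the gas phase. At B3LYP-D3(BJ)/def2-SVP in the gas phase, enthalpy in place of electronic energy lowers the barrier, counted from the reactant at its lowest located minimum, by 1.5 kcal/mol.

Free energy comes next, and the step has a 27.8 kcal/mol barrier in free energy (harmonic, 1 atm) above the reactant at its lowest located minimum at ωB97M-V/def2-TZVP//B3LYP-D3(BJ)/def2-SVP in the gas phase. At B3LYP-D3(BJ)/def2-SVP in the gas phase, free energy (harmonic, 1 atm) in place of electronic energy moves the barrier, counted from the reactant at its lowest located minimum, by 0.7 kcal/mol: the two values count as about the same.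

The treatment of the low modes is the next choice, and it gives a 27.1 kcal/mol barrier in free energy (low modes after Grimme, 1 atm) above the reactant at its lowest located minimum at ωB97M-V/def2-TZVP//B3LYP-D3(BJ)/def2-SVP in the gas phase. At B3LYP-D3(BJ)/def2-SVP in the gas phase, free energy (low modes after Grimme, 1 atm) in place of electronic energy moves the barrier, counted from the reactant at its lowest located minimum, by 0.0 kcal/mol: the two values count as about the same.

The standard state is the remaining choice. With the harmonic treatment, the step has a 27.8 kcal/mol barrier in free energy (harmonic, 1 M) above the reactant at its lowest located minimum at ωB97M-V/def2-TZVP//B3LYP-D3(BJ)/def2-SVP in the gas phase. With the other treatment of the low modes, it has a 27.1 kcal/mol barrier in free energy (low modes after Grimme, 1 M) above the reactant at its lowest located minimum at ωB97M-V/def2-TZVP//B3LYP-D3(BJ)/def2-SVP in the gas phase.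

Where does the count start? One molecule reacts here, so the count starts from that molecule. The end of the path is a starting point of its own, and from there the step has a 27.1 kcal/mol barrier in electronic energy above the minimum at the reactant end of the path at ωB97M-V/def2-TZVP//B3LYP-D3(BJ)/def2-SVP in the gas phase.

Where does the step lead? The calculation finds a reaction energy that comes to -7.3 kcal/mol in electronic energy between the minima at the two ends of the path at B3LYP-D3(BJ)/def2-SVP in the gas phase. The step has a reaction energy that comes to -0.4 kcal/mol in electronic energy between the minima at the two ends of the path at ωB97M-V/def2-TZVP//B3LYP-D3(BJ)/def2-SVP in the gas phase.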